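Which bonds have to be made and broken on the way across `[N-:8]=[N+:3]=[O:5].C1COC(C[C:4]#[CH:9])O1>>C1COC(C[c:4]2[n:8][n:3][o:5][cH:9]2)O1`?

The step drawn here, read from left to right, is a 1,3-dipolar cycloaddition of nitrous oxide to an alkyne.

Two bonds form, O5-C9 and N8-C4, and none is drawn as breaking.

What does each molecule bring to them? The nitrous oxide is a chain of three atoms with N3 at its centre, joined by double bonds to N8 and to O5. N3 carries a formal positive charge and N8 a formal negative one. The other molecule is a terminal alkyne, with C4 and C9 joined by a triple bond.

What sits at the two reacting carbons? C9, the terminal carbon, bears a hydrogen and receives O5. C4 receives N8 and bears a methylene group, which leads on to the acetal carbon of a five-membered ring with two oxygens.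

What is new in the product? A second ring of five atoms now stands beside the acetal ring, and the formal charges on N3 and N8 are gone. O5-N3 drops to a single bond, and C9-C4, the triple bond of the alkyne, is now a double bond of the new ring. C9 bears its hydrogen there, and C4 its methylene group.

B3LYP-D3(BJ)/def2-SVP for energies, geometries and harmonic frequencies alike, ideal gases at 298.15 K and 1 atm each; in this class two molecules meet at the saddle point, and barriers count from the separated molecules.

Zero-point energy, thermal enthalpy and entropy all change on the way up; the first two changes, and minus the temperature times the third, make the electronic barrier a free energy of activation.

This step has an electronic barrier of 23.6 kcal/mol; in free energy it stands at 34.2 kcal/mol: a correction of +10.6 kcal/mol.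

By itself the entropy term is +10.6 kcal/mol: two molecules that moved freely are one unit at the saddle point, and that motion is now vibration.

The median of the corrections over 119 counted steps of this class is +11.0 kcal/mol; between +10.5 kcal/mol and +12.3 kcal/mol lie four of five; the step told here lies inside that range.

With 11.0 kcal/mol added, the electronic barrier met the barrier in free energy within 1.3 kcal/mol in at least four of five counted steps; the same serves for a further step of the class.

Here: 34.6 kcal/mol by the sum, 34.2 kcal/mol by the calculation: 0.4 kcal/mol apart, inside the margin.

How often such an estimate holds was counted on some computed cases of the class; for further cases it may hold less often.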